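I start with the rings and how they are joined. In `FC(F)([C@@:4]([C:1]([N:5]1[CH2:3]CN(c2nccc(c2)[N+](=O)[O-])C[CH2:2]1)=[O:6])(O)C)F`, compound P, a piperazine ring is joined directly to a pyridine ring through one of its nitrogens. That bond lands on the pyridine carbon next to the ring nitrogen, and a nitro group stands further round the ring. The other piperazine nitrogen, N5, bears the carbonyl carbon C1. C1 holds O6 and C4, and C4 carries a methyl, a hydroxyl and a trifluoromethyl group. In `n1c[c:8]([C@@H:12]2[N:11]([CH2:9][C@H](C2)O)[C:10](c2sccn2)=[O:7])c(C)cc1-c1cccc(Cl)c1`, compound Q, a pyridine ring joins a pyrrolidine ring through C8-C12. The pyridine ring also carries a methyl group on the carbon next to C8, and a chlorophenyl group beside its nitrogen. The pyrrolidine ring holds a hydroxyl group on the carbon next to C9. Its nitrogen, N11, bears the carbonyl carbon C10, and C10 holds O7 and a thiazole ring. That thiazole joins through its carbon between nitrogen and sulfur.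

Each shows a turn around the carbon-nitrogen bond in a tertiary amide. I see what is alike first: each amide nitrogen sits inside a saturated ring, and each has two ring carbons beside the carbonyl. Then I see what differs. In compound P, C2 and C3 are both methylene groups, and the carbonyl carries an open-chain carbon. In compound Q, C9 is a methylene group, C12 carries the pyridine ring, and the carbonyl carries an aromatic ring. The source of both geometries and energies is OrbMol v2 (a neural network potential). I hold the carbonyl still in my mind and turn the ring about the axis.

I take compound P first. The side of O6 of compound P is held by C3 at the outset and by C2 at the finish. I follow the angles. The torsion O6-C1-N5-C3 of compound P goes from about 0° at the outset to 64° at the top and to about 180° at the finish. The torsion angle O6-C1-N5-C2 of compound P moves from about 180° through -63° at the top to about 0°. At the top C3 and C2 of compound P straddle the carbonyl plane and lean toward O6. Now I read the axis. C1-N5 of compound P is 1.35 Å at the outset, 1.42 Å at the top and 1.35 Å at the finish. I check the nitrogen next. At the top the angle sum at N5 of compound P comes to about 335°; it is 360° at the outset and 360° at the finish. I finish with the carbonyl carbon's other bonds. C1-O6 of compound P is 1.23 Å at the outset, 1.20 Å at the top and 1.22 Å at the finish. C1-C4 of compound P reads 1.54 Å at the top, against 1.56 Å at the outset and 1.56 Å at the finish. Numbers mean gas-phase electronic energy, measured from the first minimum. The path passes over a saddle point 15.1 kcal/mol above the start for compound P. One starting conformer of each molecule was followed. The end minus the start of compound P comes to 0.3 kcal/mol, and the two count as level. OrbMol v2 mimics ωB97M-V with def2-TZVPD.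

I turn to the pyrrolidine amide. At the outset C9 of compound Q stands on the side of O7, and at the finish C12 does. C10-N11 of compound Q goes from 1.35 Å at the outset to 1.43 Å at the top and to 1.35 Å at the finish. C8-C12 of compound Q turns as well on the way. A single saddle point was found for each molecule, and others may exist. The second path crosses a 20.6 kcal/mol barrier for compound Q. From compound P to compound Q the barrier goes up by 5.5 kcal/mol. End minus start of compound Q is 0.9 kcal/mol, too little to call one the lower. The molecules differ in more than the groups beside the axis.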